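Look at the bonds you have to make in `CO[c:7]1[cH:1][cH:9]c(=O)o[cH:6]1.C[C:3]#[C:4]Br>>CO[C:7]1=[CH:1][C@H:9]2C(=O)O[C@@H:6]1[C:3](C)=[C:4]2Br`: C9-C4 and C6-C3, two new bonds, and no bond breaks. C9 stands next to the carbonyl carbon of the lactone, and C6 stands next to the ring oxygen. A new ring closes, and the lactone stays in the product as a bridge. Now read the rest of the drawing. C1-C7 rises to a double bond. C9-C1 drops to a single bond, and so does C7-C6. The triple bond C4-C3 appears in the product as a double bond.

What stays the same from member to member? The ring compound `CO[c:7]1[cH:1][cH:9]c(=O)o[cH:6]1` does, with its methoxy group on C7, and C3 of the alkyne carries a methyl group each time. What varies? Only the group on C4. You have `CC#CBr` with bromine there, `CC#CC(F)(F)F` with a trifluoromethyl group, `CC#COC` with a methoxy group and `CC#CSC` with a methylthio group. So the variation sits directly on a reacting atom, the carbon that is to join C9.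

How can you group the four? Go by the atom that C4 holds. In the methoxy member it is oxygen and in the methylthio member sulfur, each with a methyl group behind it. In the bromo member it is bromine, with nothing behind it. In the trifluoromethyl member it is carbon, with three fluorines one bond out.

That leaves three open questions. How high is each barrier? Does the reaction energy run with it? And what do the transition states look like?

Start with the climb. Unless something else is named, an energy here is an electronic energy at ωB97M-V/def2-TZVP on geometries from B3LYP-D3(BJ)/def2-SVP in the gas phase, and a barrier is counted from the separated molecules. Across the four alkynes, in rising order of the barrier in electronic energy above the separated molecules at ωB97M-V/def2-TZVP//B3LYP-D3(BJ)/def2-SVP in the gas phase: the trifluoromethyl member, 20.2 kcal/mol; the methoxy member, 22.4 kcal/mol, and the bromo member, 23.1 kcal/mol, and the methylthio member, 23.1 kcal/mol, about the same. The four values span a range of 2.9 kcal/mol between the lowest and the highest value of the barrier in electronic energy above the separated molecules at ωB97M-V/def2-TZVP//B3LYP-D3(BJ)/def2-SVP in the gas phase in the series.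

Now go to the product end of the path, with the same four members in view. In rising order of the reaction energy in electronic energy between the separate, relaxed molecules of the two sides at ωB97M-V/def2-TZVP//B3LYP-D3(BJ)/def2-SVP in the gas phase: the methoxy member, -51.7 kcal/mol; the bromo member, -50.4 kcal/mol; the trifluoromethyl member, -47.8 kcal/mol; the methylthio member, -45.1 kcal/mol.

Next, the transition state itself. Charges are IAO charges and bond orders are Wiberg bond orders in the IAO basis, at B3LYP-D3(BJ)/def2-SVP. Where on the path does it come? The transition state is early in all four members. Take the two forming bonds one at a time. In rising order of the length of C9-C4 at the transition state: the trifluoromethyl member, 2.33 Å, and the methoxy member, 2.36 Å, about the same; the bromo member, 2.40 Å; the methylthio member, 2.50 Å. In rising order of the length of C6-C3 at the transition state: the methylthio member, 2.12 Å; the bromo member, 2.22 Å, and the methoxy member, 2.22 Å, and the trifluoromethyl member, 2.24 Å, about the same. Within a single member you can also set the two bonds against each other: C6-C3 is further along than C9-C4 at the transition state of the methylthio member.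

What about the two alkyne carbons, where the group makes its contact with the reaction? In rising order of the charge on C4 at the transition state: the methylthio member, -0.23 e, and the bromo member, -0.21 e, about the same; the trifluoromethyl member, -0.15 e; the methoxy member, 0.12 e. In rising order of the charge on C3 at the transition state: the methoxy member, -0.14 e; the bromo member, -0.04 e, and the methylthio member, -0.04 e, about the same; the trifluoromethyl member, 0.01 e.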